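`CC(C)C[CH2:7][C:2](=O)[N:3]=[N+:6]=[N-:9]`

Let us start with the bonds that have to be made and broken. C7-N3 forms, C7-C2 breaks and N3-N6 breaks, so one bond forms and two break. Here is the whole step: `CC(C)C[CH2:7][C:2](=O)[N:3]=[N+:6]=[N-:9]>>CC(C)C[CH2:7][N:3]=[C:2]=O.[N:6]#[N:9]`. Look at the reactant, `CC(C)C[CH2:7][C:2](=O)[N:3]=[N+:6]=[N-:9]`, and find your way around it. C2 is the carbonyl carbon. It keeps its oxygen throughout, and it is bonded to the methylene carbon C7 on one side and to N3 on the other. N3, N6 and N9 make up the azide chain, drawn with a formal plus charge on N6 and a formal minus charge on N9. C7 also carries a second methylene group, which bears a carbon with two methyl groups, and that part stays as drawn in the product.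

What does the drawing ask of you? C7 has to leave C2 and end up on N3, and N6 and N9 depart as dinitrogen, `[N:6]#[N:9]`. What remains is `CC(C)C[CH2:7][N:3]=[C:2]=O`, in which N3 stands between C7 and C2. C2-N3 rises to a double bond, and N6-N9 becomes the triple bond of dinitrogen.

Two questions now travel with you. Where on the path does the transition state lie? And do these bonds change together, or one after the other?

You will read each bond by its length and its bond order, and the charges are IAO charges and the bond orders are of Wiberg's kind, in the IAO basis. Heights on the path need a convention too: unless something else is named, an energy here is an electronic energy at B3LYP-D3(BJ)/def2-SVP in the gas phase, and a barrier is counted from the minimum at the reactant end of the path.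

Now walk from the reactant end. Where is the top of the climb? The transition state lies at 24% of the stretch of the path in which the bonds change. At the top, look at the link from N3 to the departing nitrogens, and at C7 between its old partner and its new one. At 24% of the stretch of the path in which the bonds change the electronic energy at B3LYP-D3(BJ)/def2-SVP in the gas phase is 35.3 kcal/mol above the minimum at the reactant end of the path, with C7-N3 at 2.18 Å (bond order 0.16), C7-C2 at 1.59 Å (0.78), N3-N6 at 1.81 Å (0.47).

How high is the climb, then? The calculation gives a barrier in electronic energy above the minimum at the reactant end of the path at B3LYP-D3(BJ)/def2-SVP in the gas phase that comes to 35.3 kcal/mol. Beside it stands a barrier in electronic energy above the minimum at the reactant end of the path at ωB97M-V/def2-TZVP//B3LYP-D3(BJ)/def2-SVP in the gas phase that comes to 26.9 kcal/mol.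

Is that top near the start of the bond changes or near their end? Judged by how far the bond changes have come, the transition state is early.

Now go on toward the product end and keep your eye on C7, the atom that changes partners. How do C7-N3 and C7-C2 stand on the far side of the top, and what has become of N3-N6? At 76% of the stretch of the path in which the bonds change the electronic energy at B3LYP-D3(BJ)/def2-SVP in the gas phase is 9.2 kcal/mol below the minimum at the reactant end of the path, with C7-N3 at 1.68 Å (bond order 0.76), C7-C2 at 1.99 Å (0.14), N3-N6 at 2.52 Å (0.01).

That leaves the sequence, and N3-N6 is the bond to take up here. N3-N6 is half changed at 16% of the stretch of the path in which the bonds change. How do the other two bonds relate to it? Along the path C7-N3 lags behind N3-N6, and along the path N3-N6 changes before C7-C2. Are there separate stages, then, or a single sweep? Along the path the bonds change in one stage.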